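The groups on and beside the reacting atoms can be read straight off the drawing: `c1coc(-c2ccc[n:8][c:2]2[N:5]=[N+:3]=[N-:7])c1>>c1coc(-c2ccc[n:8]3[n:7][n:3][n:5][c:2]23)c1`. As drawn, from left to right, this step is an azide-tetrazole ring closure.

The starting material, `[N-:7]=[N+:3]=[N:5][c:2]1[n:8]cccc1-c1ccco1`, is a pyridine ring with two groups on neighbouring carbons. C2 stands next to the ring nitrogen N8 and bears the azide group through N5. The azide is a chain of three nitrogens, N5, N3 and N7, with a formal plus charge on the middle atom N3 and a formal minus charge on the end atom N7. The other ring carbon next to C2 bears a furan ring, joined through the furan carbon beside its oxygen. No bond at that carbon changes. N8 has no substituent, and the remaining three pyridine carbons each carry a hydrogen.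

The atoms that have to meet are the azide end and the ring nitrogen. Counting along the chain from N8 gives C2, N5, N3 and N7, so a bond from N7 back to N8 closes a ring of five atoms. That bond, N8-N7, is the one new bond, and no bond breaks. C2-N5, a single bond as drawn on the left, gains double-bond character.

The product, `c1coc(-c2ccc[n:8]3[n:7][n:3][n:5][c:2]23)c1`, is an isomer of the starting material. Its new ring holds four nitrogens and one carbon and shares the N8 and C2 edge with the six-membered ring. N8 now bears three ring bonds, N7 is bonded to N3 and N8, and the formal charges of the azide are gone. The furan ring stays on its carbon.

Both barriers are electronic energies in the gas phase, counted from the reactant at its lowest located minimum, on geometries from B3LYP-D3(BJ)/def2-SVP. This step's barrier reads 18.7 kcal/mol at B3LYP-D3(BJ)/def2-SVP and 18.9 kcal/mol at ωB97M-V/def2-TZVP, a move by +0.2 kcal/mol. The class's own record, 355 steps computed alike: a median move of -0.4 kcal/mol, eight of ten from -1.0 kcal/mol to +0.8 kcal/mol: this step lies inside that span. A small median move, -0.4 kcal/mol: on a next step of this class computed alike allow for 1.2 kcal/mol around the barrier at B3LYP-D3(BJ)/def2-SVP with the median added: so near the sum came to the barrier at ωB97M-V/def2-TZVP in eight of ten or more of these steps. For this step too the sum came within the allowance: 18.3 kcal/mol, 0.6 kcal/mol from its barrier at ωB97M-V/def2-TZVP.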